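`C[N:6]1[C:9](=[O:7])[C:2](=[O:4])[CH:10]=[C:3]1c1ccc(-c2ccoc2)cc1>>C/[N:6]=[C:3](\c1ccc(-c2ccoc2)cc1)[CH:10]=[C:2]=[O:4].[C-:9]#[O+:7]`

`C[N:6]1[C:9](=[O:7])[C:2](=[O:4])[CH:10]=[C:3]1c1ccc(C=O)cc1>>C/[N:6]=[C:3](\c1ccc(C=O)cc1)[CH:10]=[C:2]=[O:4].[C-:9]#[O+:7]`

Taken from left to right as drawn, the one reaction is a loss of carbon monoxide from a pyrrole-2,3-dione to an imidoylketene and so is the other.

The 3-furyl member and the formyl member share the same reacting core. On the left-hand side of each stands a single molecule with a five-membered ring, made up of N6, C9, C2, C10 and C3 in that sequence. N6 carries a methyl group, C9 carries the carbonyl oxygen O7, C2 carries the carbonyl oxygen O4, and C3 carries a phenyl ring. On the right-hand side of each stand two molecules. One is an open chain in which N6 is joined to C3, C3 to C10, C10 to C2 and C2 to O4. The other is carbon monoxide, made up of C9 and O7 and drawn with a formal negative charge on C9 and a formal positive charge on O7.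

Two bonds break, N6-C9 and C9-C2, and the ring is gone. Every bond of the right-hand side joins atoms that are already bonded on the left-hand side. N6-C3 rises to a double bond, C2-C10 rises to a double bond, C10-C3 drops to a single bond, and C9-O7 is a triple bond on the right-hand side.

The one group that is changed stands on the phenyl ring, on the carbon opposite the bond to C3. It is a 3-furyl group in the 3-furyl member and a formyl group in the formyl member. On both sides it sits further off from the reacting atoms, with the phenyl ring between it and C3.

What is compared throughout is the electronic reaction energy at B3LYP-D3(BJ)/def2-SVP; one definition serves both members: right-hand side less left-hand side, taken between the separate, relaxed molecules of the two sides; the four numbers rest on the structures optimised in the gas phase; a difference of 1.0 kcal/mol or less is too close to call; above that, the lower reaction energy is the more negative or less positive one.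

In the gas phase the 3-furyl member shows a reaction energy of 42.3 kcal/mol, the formyl member one of 41.1 kcal/mol, so that the formyl member lies 1.2 kcal/mol lower.

Taken in a conductor-like polarizable continuum model of acetonitrile, the reaction energy is 46.6 kcal/mol in the 3-furyl member's case and 45.3 kcal/mol in the formyl member's: a difference of 1.3 kcal/mol, and the formyl member lies lower.

The difference, the formyl member's reaction energy less the 3-furyl member's, is itself a reaction energy: that of a formal exchange, the formyl member's reaction run forwards and the 3-furyl member's run backwards.

Putting the conductor-like model of acetonitrile in place of the gas phase shifts the 3-furyl member's reaction energy by +4.3 kcal/mol and the formyl member's by +4.2 kcal/mol; the difference was -1.2 kcal/mol and becomes -1.3 kcal/mol: a change of 0.1 kcal/mol.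

Within the class (202 counted pairs from 139 reactions), the median sizes are 4.5 kcal/mol for the shift of a reaction energy and 0.7 kcal/mol for the change of a difference; in eight pairs out of ten the change stays at 1.6 kcal/mol or less; ranking is possible in the gas phase for 150 pairs: in the conductor-like model of acetonitrile the ranking comes out the same in 135, opposite in none, too close to call in 15; that count includes this pair.

On a further pair from this class, carry the difference in the gas phase over unchanged; eight times out of ten the difference in the conductor-like model of acetonitrile lies within 1.6 kcal/mol of that; of the 150 ranked pairs the ranking survives in 135; single reaction energies are shifted at least twice as much, 4.5 kcal/mol against 0.7 kcal/mol in the median; what is measured is the change of medium, not the error of the continuum model.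

In this pair the difference changes by 0.1 kcal/mol, within the rule's 1.6 kcal/mol; in the gas phase as in the conductor-like model of acetonitrile, the lower reaction energy belongs to the formyl member.

How often such an estimate holds was counted on some computed cases of the class; for further cases it may hold less often.

The gas-phase reaction energies are better taken from ωB97M-V/def2-TZVP, which on the same geometries gives +31.2 kcal/mol for the 3-furyl member and +30.2 kcal/mol for the formyl member.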